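`[N-:8]=[N+:7]=[O:9].CNC(=O)[CH:1]=[CH2:5]`

How high is the barrier when nitrous oxide adds to this alkene, and how does that figure depend on the starting point of the count and on the level of theory?

The alkene carbon C1 carries an amide carbonyl group with a methyl group on the amide nitrogen, while C5 is the methylene end of the double bond. In the other partner, N8 and O9 are the two ends of the chain and N7 is its central atom. The step as drawn is `[N-:8]=[N+:7]=[O:9].CNC(=O)[CH:1]=[CH2:5]>>CNC(=O)[C@@H:1]1[N:8]=[N:7][O:9][CH2:5]1`. The new bonds N8-C1 and O9-C5 close a ring of five atoms in the product, and C5-C1 and O9-N7 each drop to a single bond. As drawn, from left to right, this step is a 1,3-dipolar cycloaddition of nitrous oxide to an alkene. At the transition state the reacting atoms form a ring of five atoms in the s-cis form, with the carbonyl oxygen on the same side of its bond to C1 as the double bond C5-C1.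

From the structures one would expect nitrous oxide to be a reluctant partner. The forecaster reasoned that its linear chain would have to bend considerably on the way to the transition state. The forecaster argued that strong, very short central bonds and frontier orbitals far from those of an ordinary alkene should make the addition intrinsically slow. The amide should help little, since this dipole was expected to react best with electron-rich alkenes. The forecaster judged that delocalization of charge into the amide should ease the climb only slightly. The forecaster reasoned that the whole step would trade two pi bonds for two new sigma bonds. The forecaster thought that the free dipole would lose its stabilization and that the ring would stay weakly bonded through its nitrogen-oxygen single bond. The forecaster concluded that the step should be only moderately downhill.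

As a convention, energies are given in electronic energy at ωB97M-V/def2-TZVP//B3LYP-D3(BJ)/def2-SVP in the gas phase and a barrier is counted from the separated molecules, unless something else is named. The calculation gives a 27.2 kcal/mol barrier at ωB97M-V/def2-TZVP//B3LYP-D3(BJ)/def2-SVP in the gas phase, in electronic energy, above the separated molecules. The blind forecast of 28.0 kcal/mol for the barrier in electronic energy above the separated molecules at ωB97M-V/def2-TZVP//B3LYP-D3(BJ)/def2-SVP in the gas phase was 0.8 kcal/mol too high, which counts as a hit.

The count can also begin at the complex of the partners. The same saddle point then carries a 30.7 kcal/mol barrier at ωB97M-V/def2-TZVP//B3LYP-D3(BJ)/def2-SVP in the gas phase, in electronic energy, above the complex of the two partners.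

The two zeros can also be compared at the level that supplied the geometries. Counted from the complex of the two partners the barrier in electronic energy at B3LYP-D3(BJ)/def2-SVP in the gas phase is 5.1 kcal/mol higher than counted from the separated molecules. One caution: in a basis of this size each partner borrows the other's basis functions once the two are close, which lowers the complex and the transition state by a few kcal/mol against the separated molecules (basis-set superposition).

Next comes the level of theory, with the structures left as they are. Level after level on the same structures (the saddle point and the minima on both sides, from B3LYP-D3(BJ)/def2-SVP), the barrier in electronic energy above the separated molecules in the gas phase reads 22.3 kcal/mol at B3LYP-D3(BJ)/def2-SVP, 24.4 kcal/mol at M06-2X/6-31G(d), 26.6 kcal/mol at ωB97X-D/def2-SVP, 30.1 kcal/mol at ωB97X-D/def2-TZVP and 27.2 kcal/mol at ωB97M-V/def2-TZVP. Step by step, going from B3LYP-D3(BJ)/def2-SVP to M06-2X/6-31G(d)//B3LYP-D3(BJ)/def2-SVP, in electronic energy in the gas phase, raises the barrier, counted from the separated molecules, by 2.1 kcal/mol. In the same comparison, going from B3LYP-D3(BJ)/def2-SVP to ωB97X-D/def2-SVP//B3LYP-D3(BJ)/def2-SVP, in electronic energy in the gas phase, raises the barrier, counted from the separated molecules, by 4.3 kcal/mol. The triple-zeta basis enters with the last shift of this kind: going from B3LYP-D3(BJ)/def2-SVP to ωB97X-D/def2-TZVP//B3LYP-D3(BJ)/def2-SVP, in electronic energy in the gas phase, raises the barrier, counted from the separated molecules, by 7.8 kcal/mol.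

The step ends at the five-membered ring. It has a reaction energy of -12.0 kcal/mol at ωB97M-V/def2-TZVP//B3LYP-D3(BJ)/def2-SVP in the gas phase, in electronic energy, between the separate, relaxed molecules of the two sides. The blind forecast of -18.0 kcal/mol for the reaction energy in electronic energy between the separate, relaxed molecules of the two sides at ωB97M-V/def2-TZVP//B3LYP-D3(BJ)/def2-SVP in the gas phase was 6.0 kcal/mol too low. The path has a reaction energy of -8.5 kcal/mol at ωB97M-V/def2-TZVP//B3LYP-D3(BJ)/def2-SVP in the gas phase, in electronic energy, between the minima at the two ends of the path. The geometry level gives a reaction energy of -3.3 kcal/mol at B3LYP-D3(BJ)/def2-SVP in the gas phase, in electronic energy, between the minima at the two ends of the path.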